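`Brc1ccc([C:5]#[N+:9][N-:6][C:4](c2ccccc2)=[O:1])cc1`

The structure as drawn places a bromophenyl group on C5, and C5 is joined by a triple bond to N9, which bears the formal positive charge. N9 is bonded to N6, which bears the formal negative charge, and N6 is bonded to C4. C4 carries a phenyl group and the carbonyl oxygen O1. The whole change, as drawn, is `Brc1ccc([C:5]#[N+:9][N-:6][C:4](c2ccccc2)=[O:1])cc1>>Brc1ccc(-[c:5]2[o:1][c:4](-c3ccccc3)[n:6][n:9]2)cc1`. The step drawn here, read from left to right, is a ring closure of an N-acyl nitrile imine to a 1,3,4-oxadiazole.

C5-O1 forms in this step. The product holds a five-membered ring with one oxygen, two nitrogens and two carbons, and the two aryl groups stand on its carbons. How high is the barrier on the way to that ring? And how many different numbers can be quoted for this one saddle point, depending on the kind of energy, the level and the medium?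

Energies are given in electronic energy at ωB97M-V/def2-TZVP//B3LYP-D3(BJ)/def2-SVP in the gas phase, unless something else is named, and a barrier is counted from the reactant at its lowest located minimum. On that footing, the calculation finds a barrier of 4.9 kcal/mol in electronic energy above the reactant at its lowest located minimum at ωB97M-V/def2-TZVP//B3LYP-D3(BJ)/def2-SVP in the gas phase.

The kinds of energy can now be taken in turn. The first correction brings a barrier of 4.5 kcal/mol in electronic energy with zero-point energy above the reactant at its lowest located minimum at ωB97M-V/def2-TZVP//B3LYP-D3(BJ)/def2-SVP in the gas phase.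

The enthalpy of activation is the enthalpy of the transition state minus that of the reactant, each made up of the electronic energy, the zero-point energy and the thermal terms. For this saddle point the computed value is a barrier of 4.0 kcal/mol in enthalpy above the reactant at its lowest located minimum at ωB97M-V/def2-TZVP//B3LYP-D3(BJ)/def2-SVP in the gas phase.

Free energy comes next, with a barrier of 5.6 kcal/mol in free energy (harmonic, 1 M) above the reactant at its lowest located minimum at ωB97M-V/def2-TZVP//B3LYP-D3(BJ)/def2-SVP in the gas phase. Treating the low modes apart gives a barrier of 5.3 kcal/mol in free energy (low modes after Grimme, 1 M) above the reactant at its lowest located minimum at ωB97M-V/def2-TZVP//B3LYP-D3(BJ)/def2-SVP in the gas phase.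

The geometries can then stay fixed while the method varies. With the saddle point and the minima on both sides kept as optimised at B3LYP-D3(BJ)/def2-SVP, the barrier in electronic energy above the reactant at its lowest located minimum in the gas phase comes to 6.3 kcal/mol at B3LYP-D3(BJ)/def2-SVP, 4.4 kcal/mol at B3LYP-D3(BJ)/6-31G(d), 6.2 kcal/mol at B3LYP-D3(BJ)/def2-TZVP, 6.8 kcal/mol at PBE0-D3(BJ)/def2-SVP and 4.9 kcal/mol at ωB97M-V/def2-TZVP. Keeping the functional, in electronic energy in the gas phase, the change from B3LYP-D3(BJ)/def2-SVP to B3LYP-D3(BJ)/6-31G(d)//B3LYP-D3(BJ)/def2-SVP lowers the barrier, counted from the reactant at its lowest located minimum, by 1.9 kcal/mol.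

Continuum treatments come last. In one, going from the gas phase to the SMD (solvation model based on density) continuum model of acetonitrile at B3LYP-D3(BJ)/def2-SVP, in electronic energy, raises the barrier, counted from the reactant at its lowest located minimum, by 1.9 kcal/mol. In another, going from the gas phase to the SMD (solvation model based on density) continuum model of toluene at B3LYP-D3(BJ)/def2-SVP, in electronic energy, raises the barrier, counted from the reactant at its lowest located minimum, by 1.5 kcal/mol.

Where does the step lead? The closure shows a -32.7 kcal/mol reaction energy in electronic energy between the minima at the two ends of the path at B3LYP-D3(BJ)/def2-SVP in the gas phase. The closure also shows a -41.5 kcal/mol reaction energy in electronic energy between the minima at the two ends of the path at ωB97M-V/def2-TZVP//B3LYP-D3(BJ)/def2-SVP in the gas phase.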